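Question: for the ring expansion `[H]/N=[C:2]1\O[CH:8]1[C:4](O)=[C:9]=C>>[H]/N=[C:2]1/O[CH:8]=[C:4](O)[C:9]1=C`, what would one forecast from the structures alone for the barrier, for the two changing distances and for the position of the transition state, and what does the calculation give?

The forecaster thought at once of a small ring opening into a bigger one. It reasoned that a ring of three atoms should give up its carbon-carbon bond readily. The forecaster argued that C2 could carry positive character when this bond stretches, since the ring oxygen and the imine nitrogen would both lend lone pairs to it. The forecaster pictured C8 carrying negative character that would spread over C4 and C9, and it reasoned that the hydroxyl group on C4 would push electron density toward C9. The forecaster expected the product to be the more stable side, and it thought that this driving force and the support on both fragments should keep the barrier under that of an unassisted cleavage of a carbon-carbon bond. On the geometry, the forecaster assumed that the breaking bond would be stretched noticeably. It reasoned that the reach to the central allene carbon should leave the forming contact the longer of the two. The forecaster judged that the energy release would pull the saddle point toward the reactant, that the polar character would demand bond loosening, and that the two should balance to a central transition state.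

Now the structures as drawn. The reactant `[H]/N=[C:2]1\O[CH:8]1[C:4](O)=[C:9]=C` holds C2, the ring oxygen and C8 in a ring of three atoms. C2 bears the exocyclic imine, and C8 bears C4, which carries the hydroxyl group and is doubly bonded to C9. In the product `[H]/N=[C:2]1/O[CH:8]=[C:4](O)[C:9]1=C` the ring has five atoms. C2-C8 breaks. C2-C9 forms. C4-C9 drops to a single bond. C4-C8 rises to a double bond. The four reacting atoms C2, C8, C4 and C9 make up a ring at the transition state.

For the geometry there, the calculation gives lengths of 1.74 Å for C2-C8 and 2.11 Å for C2-C9 at the transition state. A word on the electronic measures: the bond orders are of Wiberg's kind, in the IAO basis and the charges are IAO charges, at B3LYP-D3(BJ)/def2-SVP on the data set's geometries. The calculation gives a C2-C8 bond order of 0.53 at the transition state and a C2-C9 bond order of 0.34. The two bonds of the carbon chain show a C4-C9 bond order of 1.48 and a C4-C8 bond order of 1.23. On how far each has come: C2-C8 has made 45% of its change in bond order, and C2-C9 has made 33% of its change in bond order. As to polarity, the calculation gives a charge of 0.34 e on C2, a charge of -0.01 e on C8 and a charge of -0.10 e on C9.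

The question of height needs a convention: barriers are counted from the reactant as the data set optimised it on its own; unless something else is named they are given in electronic energy, in the gas phase, at B3LYP-D3/TZVP. The energies are the RGD1 data set's own, at B3LYP-D3/TZVP; the set assigned the saddle point to this reaction with a trained classifier and reports no path followed from it at a DFT level; bond orders and charges are ours, at B3LYP-D3(BJ)/def2-SVP on the data set's geometries. The data set lists this step in the opposite direction: the side told here as the reactant is the one that it lists as the product, and the barrier told here is counted from the data set's own energies of the saddle point and of that side. The calculation gives a barrier of 41.2 kcal/mol in electronic energy at B3LYP-D3/TZVP in the gas phase (above the reactant as the data set optimised it on its own). Between the two sides it gives a -44.3 kcal/mol reaction energy in electronic energy at B3LYP-D3/TZVP in the gas phase (between the molecules of the two sides, each as the data set optimised it on its own). For the back reaction it gives a reverse barrier in electronic energy at B3LYP-D3/TZVP in the gas phase (above the product as the data set optimised it on its own) that comes to 85.4 kcal/mol.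

The verdicts, item by item. On the barrier: the blind forecast of 27.0 kcal/mol for the barrier in electronic energy at B3LYP-D3/TZVP in the gas phase (above the reactant as the data set optimised it on its own) lies 14.2 kcal/mol under the calculated value. On the breaking bond: the blind forecast of 2.15 Å for C2-C8 at the transition state is 0.41 Å longer than the calculated value. On the forming bond: the forecast of 2.30 Å for C2-C9 is 0.19 Å longer than the calculated value. On the position of the saddle point: the blind forecast that the transition state would be central does not hold: the saddle point is early.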